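Before any figure is quoted for this step, what do the drawn structures say? In `CC(=O)[N-:9][N+:7](C)=[CH2:1]` the methylene carbon C1 is doubly bonded to N7, which bears a methyl group and a formal positive charge. Its neighbour N9 bears the formal negative charge and an acetyl group. In `C[CH:3]=[CH2:6]` the carbon C6 is a methylene end, and C3 bears a methyl group. The product `CC(=O)[N:9]1[N:7](C)[CH2:1][CH2:6][C@H:3]1C` is a five-membered ring. To reach it, C1-C6 forms and N9-C3 forms. C1-N7 drops to a single bond. C6-C3 drops to a single bond. The transition state has the exo shape.

How high is the barrier? That question is incomplete until one knows what kind of energy is meant, from where it is counted, and with which method and medium. The convention comes ahead of any figure: barriers are counted from the separated molecules; unless something else is named they are given in electronic energy, in the gas phase, at ωB97M-V/def2-TZVP//B3LYP-D3(BJ)/def2-SVP. Under it the saddle point stands for an 11.2 kcal/mol barrier in electronic energy above the separated molecules at ωB97M-V/def2-TZVP//B3LYP-D3(BJ)/def2-SVP in the gas phase.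

From where else can the count begin? With a second starting point the same saddle point means an 11.3 kcal/mol barrier in electronic energy above the complex of the two partners at ωB97M-V/def2-TZVP//B3LYP-D3(BJ)/def2-SVP in the gas phase. How far apart do the two zeros lie at the method that supplied the geometries? There, counted from the complex of the two partners the barrier in electronic energy at B3LYP-D3(BJ)/def2-SVP in the gas phase is 1.8 kcal/mol higher than counted from the separated molecules. One caution: in a basis of this size each partner borrows the other's basis functions once the two are close, which lowers the complex and the transition state by a few kcal/mol against the separated molecules (basis-set superposition).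

What happens to the figure when the geometries are kept and only the method for the energy is exchanged? Set side by side, the barrier in electronic energy above the separated molecules in the gas phase, always with the saddle point and the minima on both sides as optimised at B3LYP-D3(BJ)/def2-SVP, comes to 5.7 kcal/mol at B3LYP-D3(BJ)/def2-SVP, 11.2 kcal/mol at M06-2X/def2-TZVP, 9.9 kcal/mol at ωB97X-D/6-311+G(d,p) and 11.2 kcal/mol at ωB97M-V/def2-TZVP. Against the geometry's own method each shift can be stated separately. For one functional, going from B3LYP-D3(BJ)/def2-SVP to M06-2X/def2-TZVP//B3LYP-D3(BJ)/def2-SVP, in electronic energy in the gas phase, raises the barrier, counted from the separated molecules, by 5.5 kcal/mol. For another, going from B3LYP-D3(BJ)/def2-SVP to ωB97X-D/6-311+G(d,p)//B3LYP-D3(BJ)/def2-SVP, in electronic energy in the gas phase, raises the barrier, counted from the separated molecules, by 4.2 kcal/mol.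

What remains is the medium: does a continuum around the molecules move the barrier? For one model of acetonitrile, going from the gas phase to a conductor-like polarizable continuum model of acetonitrile at B3LYP-D3(BJ)/def2-SVP, in electronic energy, raises the barrier, counted from the separated molecules, by 1.7 kcal/mol. With the other model of the same solvent, going from the gas phase to the SMD (solvation model based on density) continuum model of acetonitrile at B3LYP-D3(BJ)/def2-SVP, in electronic energy, raises the barrier, counted from the separated molecules, by 1.2 kcal/mol. As for toluene, going from the gas phase to the SMD (solvation model based on density) continuum model of toluene at B3LYP-D3(BJ)/def2-SVP, in electronic energy, moves the barrier, counted from the separated molecules, by 0.6 kcal/mol, which counts as about the same.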